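Which bonds change when this amide rearranges?

Begin with what sits at the reacting atoms in the drawing: `C=[C:5]=[C:6]([C-:2]=[NH2+:1])[C:9](N)=O>>C=[C:5]=[C:6]=[C:2]([C:9](N)=O)[NH2:1]`. The steps classed with this one are steps that start from one molecule, taken from a public data set and computed anew; they share one pattern of bonds with it: a carbon-carbon bond forms, a carbon-carbon bond breaks, a carbon-carbon single bond becomes a double bond and a carbon-nitrogen double bond becomes a single bond. The class takes in which changing bonds share an atom and leaves out all else in a structure; in size the members go up to 9 non-hydrogen atoms.

Let us take the reactant patiently, atom by atom. It is a neutral molecule with two formal charges: C2 carries the negative one and N1, a nitrogen with two hydrogens, carries the positive one, and a double bond joins the two. C2 has no hydrogen, and its one other neighbour is C6. C6 is an allene carbon: it is double-bonded to C5, and the other double bond of C5 goes to a methylene end. C6 also carries the amide group through C9, a carbonyl carbon that bears an oxygen and an amino group. C6 thus has three carbon neighbours: C2, C5 and C9.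

In this step C9-C6 breaks and C9-C2 forms, so the amide carbon ends up bonded to C2. C2-C6 rises to a double bond and C2-N1 drops to a single bond, and both formal charges are gone. At the transition state C2, C6 and C9 form a ring of three atoms, and C5 and N1 lie outside it. New in the product is a chain of three cumulated double bonds from the methylene carbon to C2, and C2 now bears the amino group of N1 and the amide group.

The two barriers are taken from the minimum at the reactant end of the path; one level serves throughout, B3LYP-D3(BJ)/def2-SVP, for geometries and harmonic frequencies too; free energies are for an ideal gas at 1 atm, 298.15 K; in this class one molecule passes through the saddle point. A Gibbs free energy of activation adds to the electronic barrier the changes in zero-point energy, thermal enthalpy and, times minus the temperature, entropy. In free energy the barrier of this step reads 38.9 kcal/mol, in electronic energy 40.4 kcal/mol: they differ by the correction, -1.5 kcal/mol. -1.3 kcal/mol is the median correction over 114 of the class's steps, and -2.2 kcal/mol to -0.5 kcal/mol holds four in five of them; the step told here lies inside that range. An estimate for a further step of the class: its electronic barrier with 1.3 kcal/mol taken off, give or take 0.9 kcal/mol; at least four counted steps in five bear that out. What the median correction gives here, 39.1 kcal/mol, misses the computed 38.9 kcal/mol by 0.2 kcal/mol: inside the margin.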